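The bonds you have to make in `C/[N+:1]([O-:7])=[CH:3]/c1ccc(F)cc1.CS[C:9]#[C:2]C>>CS[C:9]1=[C:2](C)[C@@H:3](c2ccc(F)cc2)[N:1](C)[O:7]1` are C3-C2 and O7-C9. What has to give way? Nothing in the drawing breaks outright: C3-N1 drops to a single bond, and C2-C9 drops from a triple to a double bond. Now look at what each partner brings. In the left-hand molecule, N1 carries a methyl group and a formal positive charge, O7 a formal negative charge, and C3 the fluorophenyl ring. In the alkyne, C9 carries the methylsulfanyl group and C2 a methyl group. So O7 ends up on the sulfur-bearing carbon, C3 ends up on the methyl-bearing carbon, and the product holds a ring of five atoms: O7, N1, C3, C2 and C9. The step drawn here, read from left to right, is a 1,3-dipolar cycloaddition of a nitrone to an alkyne.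

Where do the energies come from? The saddle point and the minima on both sides were optimised at B3LYP-D3(BJ)/def2-SVP in the gas phase, and at the saddle point the reacting atoms form a ring of five atoms. Every other level you meet here is a single point on those geometries. Two questions are open. How far does the barrier differ from level to level? And how high is it at each one? The setting, unless another is named: electronic energy, B3LYP-D3(BJ)/def2-SVP, the gas phase, with a barrier measured from the separated molecules.

Two of the other levels keep the functional of the geometry's level and take another basis set, so start with those. What does the first one do? In electronic energy in the gas phase, the change from B3LYP-D3(BJ)/def2-SVP to B3LYP-D3(BJ)/6-31G(d)//B3LYP-D3(BJ)/def2-SVP moves the barrier, counted from the separated molecules, by 0.7 kcal/mol: the two values count as about the same. And the second? In electronic energy in the gas phase, the change from B3LYP-D3(BJ)/def2-SVP to B3LYP-D3(BJ)/def2-TZVP//B3LYP-D3(BJ)/def2-SVP raises the barrier, counted from the separated molecules, by 5.4 kcal/mol. Now turn to the two levels with another functional. What happens at the first of them? In electronic energy in the gas phase, the change from B3LYP-D3(BJ)/def2-SVP to M06-2X/6-31G(d)//B3LYP-D3(BJ)/def2-SVP raises the barrier, counted from the separated molecules, by 2.7 kcal/mol. And at the last? In electronic energy in the gas phase, the change from B3LYP-D3(BJ)/def2-SVP to PBE0-D3(BJ)/def2-TZVP//B3LYP-D3(BJ)/def2-SVP raises the barrier, counted from the separated molecules, by 4.0 kcal/mol.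

Now you can have the barriers themselves, in the same order of levels. On the geometries optimised at B3LYP-D3(BJ)/def2-SVP, the saddle point's and those of the minima on both sides, the barrier in electronic energy above the separated molecules in the gas phase comes to 10.4 kcal/mol at B3LYP-D3(BJ)/def2-SVP, 9.7 kcal/mol at B3LYP-D3(BJ)/6-31G(d), 15.8 kcal/mol at B3LYP-D3(BJ)/def2-TZVP, 13.1 kcal/mol at M06-2X/6-31G(d) and 14.4 kcal/mol at PBE0-D3(BJ)/def2-TZVP.

What about the far end of the path, the product measured against the reactants? The level of the geometries has a reaction energy of -42.7 kcal/mol at B3LYP-D3(BJ)/def2-SVP in the gas phase, in electronic energy, between the separate, relaxed molecules of the two sides. The first single point brings a reaction energy of -44.7 kcal/mol at B3LYP-D3(BJ)/6-31G(d)//B3LYP-D3(BJ)/def2-SVP in the gas phase, in electronic energy, between the separate, relaxed molecules of the two sides. For the second, you read a reaction energy of -35.5 kcal/mol at B3LYP-D3(BJ)/def2-TZVP//B3LYP-D3(BJ)/def2-SVP in the gas phase, in electronic energy, between the separate, relaxed molecules of the two sides. The third comes out at a reaction energy of -50.2 kcal/mol at M06-2X/6-31G(d)//B3LYP-D3(BJ)/def2-SVP in the gas phase, in electronic energy, between the separate, relaxed molecules of the two sides. The fourth closes the list with a reaction energy of -44.2 kcal/mol at PBE0-D3(BJ)/def2-TZVP//B3LYP-D3(BJ)/def2-SVP in the gas phase, in electronic energy, between the separate, relaxed molecules of the two sides.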